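Looking at `[CH:8]#[N+:9][S-:5].COC(=O)[C:6]#[C:1]c1ccccc1>>COC(=O)[c:6]1[s:5][n:9][cH:8][c:1]1-c1ccccc1`, the forecaster thought that the molecule carrying sulfur should be small and very reactive. The step drawn here, read from left to right, is a 1,3-dipolar cycloaddition of a nitrile sulfide to an alkyne. Partner A is `[CH:8]#[N+:9][S-:5]`, which bears S5, C8 and N9, and partner B is `COC(=O)[C:6]#[C:1]c1ccccc1`, which bears C1 and C6.

The drawing settles a good deal before any energy is considered. Partner A is a chain of three heavy atoms: C8 carries one hydrogen and is joined by a triple bond to N9, which bears a formal positive charge, and N9 is joined to S5, which bears a formal negative charge. Partner B has a triple bond between C6 and C1, with the ester group on C6 and the phenyl group on C1. The product is a five-membered ring of S5, N9, C8, C1 and C6, and it keeps the hydrogen on C8. The ester group and the phenyl group stand on neighbouring ring carbons, and neither gains or loses a bond to the ring atoms that carry it. Two new bonds close the ring in the same step: C8-C1 forms and S5-C6 forms. Three questions arise from this drawing: how high the saddle point lies, how long the two forming bonds are there, and where on the path the saddle point lies.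

The forecaster reasoned that partner A was electron-rich and that the ester group made partner B electron-poor. The forecaster judged the orbital gap between them to be small. The forecaster inferred its barrier from that gap and from the strong driving force toward the new ring. The forecaster assumed that C8-C1 would be the shorter of the two forming distances, because sulfur was larger and its bonds were intrinsically longer. The forecaster concluded that the large exergonicity and the long, partly formed bonds should put the transition state early on the path.

The energies come first. Barriers are counted from the complex of the two partners; unless something else is named they are given in free energy (low modes after Grimme, 1 M), in the gas phase, at ωB97M-V/def2-TZVP//B3LYP-D3(BJ)/def2-SVP. Across the whole step the calculation has a -77.5 kcal/mol reaction energy in free energy (low modes after Grimme, 1 M) between the minima at the two ends of the path at ωB97M-V/def2-TZVP//B3LYP-D3(BJ)/def2-SVP in the gas phase. For the surrounding medium, going from the gas phase to the SMD (solvation model based on density) continuum model of toluene at B3LYP-D3(BJ)/def2-SVP, in electronic energy, raises the barrier, counted from the separated molecules, by 2.5 kcal/mol. In the same manner, going from the gas phase to the SMD (solvation model based on density) continuum model of acetonitrile at B3LYP-D3(BJ)/def2-SVP, in electronic energy, raises the barrier, counted from the separated molecules, by 3.2 kcal/mol. Turning to the choice of functional, with the saddle point and the minima on both sides kept as optimised at B3LYP-D3(BJ)/def2-SVP, the barrier in free energy (low modes after Grimme, 1 M) above the complex of the two partners in the gas phase comes to 14.6 kcal/mol at B3LYP-D3(BJ)/def2-SVP, 17.3 kcal/mol at M06-2X/def2-TZVP, 13.9 kcal/mol at PBE0-D3(BJ)/def2-TZVP, 18.6 kcal/mol at ωB97X-D/6-311+G(d,p) and 16.3 kcal/mol at ωB97M-V/def2-TZVP. The blind forecast of 16.0 kcal/mol for the barrier in free energy (low modes after Grimme, 1 M) above the complex of the two partners at ωB97M-V/def2-TZVP//B3LYP-D3(BJ)/def2-SVP in the gas phase came out 0.3 kcal/mol too low, which counts as a hit.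

Now the saddle point itself. The optimised structure has a single imaginary frequency of 296i cm-1, and the path has a single stage. Of the stretching of the two forming bonds in the imaginary mode, C8-C1 makes up 80%.

The carbon-carbon contact comes next: the saddle point has a C8-C1 distance of 2.45 Å at the transition state. The forecast of 2.20 Å for C8-C1 came out 0.25 Å too short. On the sulfur side of the closing ring, the same structure has an S5-C6 distance of 2.62 Å. The forecast of 2.50 Å for S5-C6 came out 0.12 Å too short, which counts as a hit. For scale, the ring at the other end of the path carries a C8-C1 distance of 1.44 Å at the product end of the path and an S5-C6 distance of 1.74 Å.

What do the electrons show at this point? Bond orders are Wiberg bond orders in the IAO basis and charges are IAO charges, at B3LYP-D3(BJ)/def2-SVP. The bond order of C8-C1 at the transition state, 0.17, and that of S5-C6, 0.22, are about the same. The multiple bonds of the two partners carry a bond order of 2.30 for C8-N9 at the transition state and a bond order of 2.47 for C1-C6.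

How is charge shared between the partners? Partner A has given up 0.12 e of charge at the transition state, and partner B has taken up 0.12 e of charge at the transition state. Atom by atom, the calculation has S5 with a charge of -0.08 e at the reactant end of the path and S5 with a charge of 0.10 e at the transition state. Its partner in the closing bond appears as C6 with a charge of -0.07 e at the reactant end of the path and C6 with a charge of -0.11 e at the transition state.

The remaining question is the position of the saddle point on the path. C8-C1 has made 14% of its change in bond order, and S5-C6 has made 19% of its change in bond order. On average the two forming bonds stand at 16% of their change in bond order, with a synchronicity of 0.85 at the transition state. The blind forecast that the transition state would be early holds: this is an early transition state.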